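The forecaster could see the two structures, the bonds that change, the level and the medium; it could see no number of the calculation. Drawn with its labels, the step is `CC(C)(C)[S@:3](=O)[O:9][CH2:4][CH:2]=[CH2:5]>>CC(C)(C)[S@@:3](=O)([CH2:5][CH:2]=[CH2:4])=[O:9]`. As drawn, from left to right, this step is a [2,3] rearrangement of an allyl sulfinate to an allyl sulfone.

What do the drawings say? On the left, C4 of the allyl group is bound to O9, and O9 is bound to S3, which also carries the tert-butyl group and a second oxygen. On the right, C5 is the carbon bound to S3, and O9 is doubly bonded to sulfur next to that second oxygen. So C5-S3 forms and C4-O9 breaks. Within the allyl group, C2-C4 rises to a double bond and C5-C2 drops to a single bond. O9-S3 rises to a double bond in the same step.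

How hard should this be? The forecaster reasoned that bond making and bond breaking would happen together. It judged the sulfur lone pair a good nucleophile toward C5. It judged O9 a reasonable leaving partner. The forecaster expected a barrier of the kind crossed at modest heating.

What should the transition state look like? The forecaster expected the energy released in the step to pull the transition state toward the reactant side. It reasoned that bringing C5 within bonding distance of sulfur would keep the forming bond long. The forecaster concluded that the transition state would be central. At that point C4-O9 should be stretched beyond its equilibrium length, and C5-S3 should still be long.

Now the calculation, and with it the energies. The level is ωB97M-V/def2-TZVP//B3LYP-D3(BJ)/def2-SVP in the gas phase and the energies are given in electronic energy, unless something else is named; a barrier is counted from the minimum at the reactant end of the path. The step as a whole comes with a -11.1 kcal/mol reaction energy in electronic energy between the minima at the two ends of the path at ωB97M-V/def2-TZVP//B3LYP-D3(BJ)/def2-SVP in the gas phase. The climb comes out as a 35.1 kcal/mol barrier in electronic energy above the minimum at the reactant end of the path at ωB97M-V/def2-TZVP//B3LYP-D3(BJ)/def2-SVP in the gas phase. The blind forecast of 26.0 kcal/mol for the barrier in electronic energy above the minimum at the reactant end of the path at ωB97M-V/def2-TZVP//B3LYP-D3(BJ)/def2-SVP in the gas phase came out 9.1 kcal/mol too low.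

What does the breaking bond look like? The optimised structures have a C4-O9 distance of 1.43 Å at the reactant end of the path and a C4-O9 distance of 2.06 Å at the transition state. The forecast of 2.00 Å for C4-O9 came out 0.06 Å too short, which counts as a hit.

And the forming bond? The computed path has a C5-S3 distance of 1.84 Å at the product end of the path and a C5-S3 distance of 2.55 Å at the transition state. The forecast of 2.50 Å for C5-S3 came out 0.05 Å too short, which counts as a hit.

Lengths alone leave open how the electrons have been shared out, so the next question concerns bonding and charge. By bond order is meant the Wiberg bond order in the IAO basis, by charge the IAO charge, at B3LYP-D3(BJ)/def2-SVP. Inside the allyl group the optimised structure has a C2-C4 bond order of 1.43 at the transition state and a C5-C2 bond order of 1.51. The link from oxygen to sulfur shows an O9-S3 bond order of 1.01.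

Where does the charge go? Sulfur shows a charge of 1.18 e on S3 at the reactant end of the path and a charge of 1.38 e on S3 at the transition state. The oxygen that leaves the allyl group shows a charge of -0.57 e on O9 at the reactant end of the path and a charge of -0.75 e on O9 at the transition state.

How far have the two main bonds come? The saddle point has a C5-S3 bond order of 0.22 and a C4-O9 bond order of 0.37. C5-S3 has made 30% of its change in bond order, and C4-O9 has made 62% of its change in bond order. C4-O9 is further along than C5-S3 at the transition state. The two forming and breaking bonds have made 46% of their change in bond order on average at the transition state. The blind forecast that the transition state would be central holds: the transition state is central.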